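`C[C:5]#[N+:3][S-:8].C[C:2](C)=[CH:1]C=O`

Two methyl groups sit on C2 of the alkene, while its other end, C1, carries one hydrogen and the aldehyde group. In the other molecule a methyl group sits on C5, N3 stands next to it, and S8 at the end of the chain bears the negative charge as drawn. The step as drawn is `C[C:5]#[N+:3][S-:8].C[C:2](C)=[CH:1]C=O>>C[C:5]1=[N:3][S:8][C@H:1](C=O)[C:2]1(C)C`. The step drawn here, read from left to right, is a 1,3-dipolar cycloaddition of a nitrile sulfide to an alkene. The new bonds are C5-C2 and S8-C1. C5-N3 drops to a double bond and C2-C1 drops to a single bond. The product holds a five-membered ring.

From the structures one would expect the alkene with its aldehyde group to be short of electrons. The forecaster reasoned that sulfur should prefer C2 over the C1 drawn here. The two methyl groups on C2 were expected to make the approach of C5 harder as well. The forecaster thought the dipole reactive on its own, and it judged that both effects would push the barrier up. The forecaster expected a strongly downhill reaction because two new sigma bonds and a ring would replace an alkene pi bond and a weak dipole. It expected the new quaternary C2 and the lost conjugation of the aldehyde to take back some of that.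

For what comes next, the level is ωB97M-V/def2-TZVP//B3LYP-D3(BJ)/def2-SVP in the gas phase and the energies are given in electronic energy, unless something else is named; a barrier is counted from the separated molecules. For the bare climb the calculation finds a barrier of 11.0 kcal/mol in electronic energy above the separated molecules at ωB97M-V/def2-TZVP//B3LYP-D3(BJ)/def2-SVP in the gas phase. On the height of that climb, the blind forecast of 17.0 kcal/mol for the barrier in electronic energy above the separated molecules at ωB97M-V/def2-TZVP//B3LYP-D3(BJ)/def2-SVP in the gas phase came out 6.0 kcal/mol too high.

Zero-point energy is the vibrational energy that a molecule keeps even at absolute zero. That correction brings a barrier of 12.3 kcal/mol in electronic energy with zero-point energy above the separated molecules at ωB97M-V/def2-TZVP//B3LYP-D3(BJ)/def2-SVP in the gas phase. The enthalpy figure is a barrier of 11.6 kcal/mol in enthalpy above the separated molecules at ωB97M-V/def2-TZVP//B3LYP-D3(BJ)/def2-SVP in the gas phase. Next comes a barrier of 24.5 kcal/mol in free energy (harmonic, 1 atm) above the separated molecules at ωB97M-V/def2-TZVP//B3LYP-D3(BJ)/def2-SVP in the gas phase. With the low modes treated after Grimme the calculation has a barrier of 25.0 kcal/mol in free energy (low modes after Grimme, 1 atm) above the separated molecules at ωB97M-V/def2-TZVP//B3LYP-D3(BJ)/def2-SVP in the gas phase. Changing the standard state gives a barrier of 22.7 kcal/mol in free energy (harmonic, 1 M) above the separated molecules at ωB97M-V/def2-TZVP//B3LYP-D3(BJ)/def2-SVP in the gas phase, and for the low-mode treatment a barrier of 23.1 kcal/mol in free energy (low modes after Grimme, 1 M) above the separated molecules at ωB97M-V/def2-TZVP//B3LYP-D3(BJ)/def2-SVP in the gas phase.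

All of these count from the separated molecules. A second starting point gives a barrier of 18.5 kcal/mol in electronic energy above the complex of the two partners at ωB97M-V/def2-TZVP//B3LYP-D3(BJ)/def2-SVP in the gas phase. Free energy from the same complex comes to a barrier of 22.6 kcal/mol in free energy (harmonic, 1 atm) above the complex of the two partners at ωB97M-V/def2-TZVP//B3LYP-D3(BJ)/def2-SVP in the gas phase.

One more look at the gap between the two zeros is worthwhile. Counted from the complex of the two partners the barrier in electronic energy at B3LYP-D3(BJ)/def2-SVP in the gas phase is 8.9 kcal/mol higher than counted from the separated molecules. One caution: in a basis of this size each partner borrows the other's basis functions once the two are close, which lowers the complex and the transition state by a few kcal/mol against the separated molecules (basis-set superposition).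

Where does the step lead? The calculation arrives at a reaction energy in electronic energy between the separate, relaxed molecules of the two sides at ωB97M-V/def2-TZVP//B3LYP-D3(BJ)/def2-SVP in the gas phase that comes to -46.4 kcal/mol. The blind forecast of -38.0 kcal/mol for the reaction energy in electronic energy between the separate, relaxed molecules of the two sides at ωB97M-V/def2-TZVP//B3LYP-D3(BJ)/def2-SVP in the gas phase came out 8.4 kcal/mol too high. The path closes with a reaction energy in electronic energy between the minima at the two ends of the path at ωB97M-V/def2-TZVP//B3LYP-D3(BJ)/def2-SVP in the gas phase that comes to -37.9 kcal/mol. The same two minima carry a reaction energy in electronic energy between the minima at the two ends of the path at B3LYP-D3(BJ)/def2-SVP in the gas phase that comes to -27.4 kcal/mol.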